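The bonds to be made and broken are read from the labelled reaction `CO[C@H:7]1[C:1](=O)[CH:5]=[C:6]1Oc1ccccc1>>CO/[CH:7]=[C:6](\Oc1ccccc1)[CH:5]=[C:1]=O`. As drawn, from left to right, this step is an electrocyclic ring opening of a cyclobutenone to a vinylketene. The reactant is a cyclobutenone, a four-membered all-carbon ring that holds a ketone and one ring double bond. Its carbonyl carbon C1 is bonded to C5 and C7. C5 carries one hydrogen and is double-bonded to C6, which carries a phenoxy group. C7, bonded to both C1 and C6, carries a methoxy group and one hydrogen, and it is drawn as a stereocentre. The product is an open chain with its carbons in the sequence C7, C6, C5, C1, and it ends in the ketene carbon C1, double-bonded to oxygen and to C5. C1-C7 breaks. C5-C6 drops to a single bond. C6-C7 rises to a double bond, with the methoxy group on C7 and the phenoxy group on C6 drawn cis to each other. C1-C5 rises to a double bond, which completes the ketene unit. On the product side, C7 is an alkene carbon with one hydrogen and is no stereocentre. The two levels differ in how the energy is computed, not in the structures: the geometries are those of B3LYP-D3(BJ)/def2-SVP; the energies are electronic, in the gas phase; by reaction energy is meant the difference between the reactant and the product, each at its lowest located minimum. For this step the calculation gives a reaction energy of 0.3 kcal/mol at M06-2X/def2-TZVP and of 3.1 kcal/mol at ωB97M-V/def2-TZVP; that is a shift of +2.8 kcal/mol. In this class, with 919 steps counted, the shift has a median of +2.5 kcal/mol, eight of ten from +2.0 kcal/mol to +3.1 kcal/mol; this step, one of those counted, lies inside that span. For a further step in this class, the estimate of the reaction energy at ωB97M-V/def2-TZVP is the value at M06-2X/def2-TZVP plus 2.5 kcal/mol, with a margin of 0.6 kcal/mol, that span's farthest reach from its median; it is the shift's spread that the margin measures: how near either level comes to the true value is another matter. This step by the rule: 0.3 kcal/mol plus 2.5 kcal/mol comes to 2.8 kcal/mol; the calculation at ωB97M-V/def2-TZVP has 3.1 kcal/mol; the two values lie 0.3 kcal/mol apart, inside the margin.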